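The bonds to be made in `[CH:3]#[N+:8][CH2-:7].C[C:6](C)=[CH:9]C(F)(F)F>>C[C:6]1(C)[CH:3]=[N:8][CH2:7][C@@H:9]1C(F)(F)F` are C3-C6 and C7-C9, and the drawing shows no bond that breaks. C6-C9 drops to a single bond. As drawn, from left to right, this step is a 1,3-dipolar cycloaddition of a nitrile ylide to an alkene.

In the partner `[CH:3]#[N+:8][CH2-:7]`, a chain of three heavy atoms runs from C3 through N8 to C7. C3 carries one hydrogen and is joined to N8 by a triple bond, N8 bears the formal positive charge, and C7 is a methylene end with the formal negative charge. In the other partner, `C[C:6](C)=[CH:9]C(F)(F)F`, C6 carries two methyl groups and is joined by a double bond to C9, which carries one hydrogen and the trifluoromethyl group. The two ends of the chain, C3 and C7, are thus the atoms that take up the two alkene carbons: C3 goes to the carbon with the two methyl groups, and C7 goes to the carbon with the trifluoromethyl group.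

The product `C[C:6]1(C)[CH:3]=[N:8][CH2:7][C@@H:9]1C(F)(F)F` holds a five-membered ring. Going round this ring from C6, the atoms are C3, N8, C7 and C9, and C9 is bonded back to C6. The two methyl groups stay on C6, the trifluoromethyl group stays on C9, and the carbon-nitrogen triple bond of the partner appears in the ring as a double bond between C3 and N8.

The way from these structures to the ring is followed here by energy and by bond order. What follows is electronic energy at B3LYP-D3(BJ)/def2-SVP in the gas phase, with each barrier counted from the complex of the two partners, wherever nothing else is named. Bond orders are Wiberg bond orders in the IAO basis. Along the path the bonds change in one stage.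

Where on this way does the transition state lie? The transition state lies at 32% of the stretch of the path in which the bonds change. The pairs to look at there are C3 with C6 and C7 with C9: 32% into the stretch of the path in which the bonds change, the electronic energy at B3LYP-D3(BJ)/def2-SVP in the gas phase stands at 8.9 kcal/mol above the complex of the two partners; C3-C6 is 2.34 Å long (bond order 0.26), C7-C9 is 2.56 Å long (0.21). How high is that saddle point? The calculation gives an 8.9 kcal/mol barrier at B3LYP-D3(BJ)/def2-SVP in the gas phase, in electronic energy, above the complex of the two partners. Beside it stands a 10.7 kcal/mol barrier at ωB97M-V/def2-TZVP//B3LYP-D3(BJ)/def2-SVP in the gas phase, in electronic energy, above the complex of the two partners. How far have the two forming bonds come in bond order at this point? The two forming bonds have made 24% of their change in bond order at the transition state, on average: by that measure (under 40% early, over 60% late) it is early; where it lies on the way, in per cent of the stretch, is another measure.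

Towards the ring, the atoms to look at are again C3, C6, C7 and C9: 98% into the stretch of the path in which the bonds change, the electronic energy at B3LYP-D3(BJ)/def2-SVP in the gas phase stands at 48.0 kcal/mol below the complex of the two partners; C3-C6 is 1.60 Å long (bond order 0.94), C7-C9 is 1.81 Å long (0.89). At 98% of that stretch the path is not yet at its end: the energy there lies 14.9 kcal/mol above the minimum at the product end of the path. The step has a -62.9 kcal/mol reaction energy at B3LYP-D3(BJ)/def2-SVP in the gas phase, in electronic energy, between the minima at the two ends of the path. On the same geometries the more reliable ωB97M-V/def2-TZVP gives this step a reaction energy of -70.5 kcal/mol.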